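`COC[N:8]=[N+:6]=[N-:9].Fc1cccc([C:3]#[CH:1])c1>>COC[n:8]1[n:6][n:9][c:3](-c2cccc(F)c2)[cH:1]1`

`C[N:8]=[N+:6]=[N-:9].Fc1cccc([C:3]#[CH:1])c1>>C[n:8]1[n:6][n:9][c:3](-c2cccc(F)c2)[cH:1]1`

One class holds both reactions shown: taken from left to right as drawn, either one is a 1,3-dipolar cycloaddition of an azide to an alkyne.

The methoxymethyl member carries a methoxymethyl group on N8 where the methyl member carries a methyl group, and this is the one change between the two reactions. On the left-hand side of each member stand two separate molecules: an organic azide, its chain of nitrogen atoms running N8, N6, N9, and an alkyne. The alkyne is the same in both members: C1 bears a hydrogen atom, and C3 bears a phenyl ring with a fluorine atom in the meta position. In the azide, N6 carries a formal positive charge and N9 a formal negative charge. On the right-hand side of each member stands one molecule, with a five-membered ring of N8, N6, N9, C3 and C1 and no formal charges. Two bonds are new there, the same in both members: N8-C1 forms and N9-C3 forms, and these join the two molecules of the left-hand side. No pair of labelled atoms loses its connection: the triple bond between C1 and C3 is gone, and C1 and C3 stay bonded as neighbours in the ring, as do N6 and N9. On both sides the changed group sits directly on N8, one of the atoms of the new bonds. In the methoxymethyl member its oxygen atom stands two bonds from N8.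

Only the medium changes; the reaction energies stay electronic and at B3LYP-D3(BJ)/def2-SVP; lower means more negative or less positive, and a lower member is named only where the two differ by more than 1.0 kcal/mol; either member's reaction energy is a difference between the separate, relaxed molecules of the two sides: right-hand side less left-hand side; reactants and products keep their gas-phase structures, and the solvent model is applied to these in a single-point calculation. In the gas phase the methoxymethyl member shows a reaction energy of -75.7 kcal/mol, the methyl member one of -76.4 kcal/mol; the two differ by 0.7 kcal/mol: too close to call. In a conductor-like polarizable continuum model of acetonitrile the reaction energy of the methoxymethyl member is -77.1 kcal/mol and that of the methyl member -78.5 kcal/mol; the methyl member's reaction energy is the lower of the two, by 1.4 kcal/mol. On paper, the methyl member's reaction forwards and the methoxymethyl member's backwards add up to an exchange, whose energy is the methyl member's reaction energy less the methoxymethyl member's. The methoxymethyl member's reaction energy shifts by -1.4 kcal/mol between the gas phase and the conductor-like model of acetonitrile; the methyl member's shifts by -2.1 kcal/mol: the difference goes from -0.7 kcal/mol to -1.4 kcal/mol, a change of 0.7 kcal/mol. In this class, where 420 pairs of 327 reactions are counted, the median sizes are 1.2 kcal/mol for the shift of a reaction energy and 0.4 kcal/mol for the change of a difference; in eight pairs out of ten the change stays at 1.0 kcal/mol or less; of 264 pairs with a lower member in the gas phase, that member is still the lower in the conductor-like model of acetonitrile in 215, the other one in 1, and the call is too close in 48; this pair was itself counted. If the pair is a new one of this class, the difference in the gas phase serves as the estimate in the conductor-like model of acetonitrile, to within 1.0 kcal/mol eight times out of ten; the ranking is kept in 215 of 264 ranked pairs; single reaction energies are shifted at least twice as much, 1.2 kcal/mol against 0.4 kcal/mol in the median; the accuracy of the continuum model is not what these counts test. Held against that rule, this pair's difference changes by 0.7 kcal/mol, within the rule's 1.0 kcal/mol; and a ranking is possible in the conductor-like model of acetonitrile (the methyl member lower) but not in the gas phase.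

How often such an estimate holds was counted on some computed cases of the class; for further cases it may hold less often.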